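At the reactant end of the path no bond has started to change, and all there is to go on is the drawing. The whole reaction, with labels on the atoms that take part, is `CC(C)(C)[C:8]1=[CH:4][CH2:7][O:6][S@:3](=O)[CH2:2]1>>CC(C)(C)[C:8]([CH:4]=[CH2:7])=[CH2:2].O=[S:3]=[O:6]`. As drawn, from left to right, this step is a retro-hetero-Diels-Alder loss of sulfur dioxide from a sultine to a diene.

Take the starting material on its own: `CC(C)(C)[C:8]1=[CH:4][CH2:7][O:6][S@:3](=O)[CH2:2]1`. It is a six-membered ring, and it helps to walk round it. C2 is a methylene carbon joined to the sulfur atom S3. S3 carries one oxygen outside the ring, drawn doubly bonded, and the ring oxygen O6, and the drawing fixes its configuration as a stereocentre. O6 is joined to C7, another methylene carbon. C7 is joined to C4, which carries one hydrogen. C4 is double-bonded to C8, and C8 is joined back to C2. The only substituent on the ring carbons is a tert-butyl group, and it stands on C8, so one end of the ring's carbon-carbon double bond carries that group and the other end, C4, carries a hydrogen. C2, the neighbour of C8 on the other side, is bonded to sulfur.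

The right-hand side holds two molecules: the diene `[CH2:7]=[CH:4][C:8](=[CH2:2])C(C)(C)C` and sulfur dioxide `O=[S:3]=[O:6]`. Two bonds break: C2-S3 and C7-O6. The ring is cut in two places, so it falls into two pieces. No bond forms between atoms that were unbonded in the sultine. The other changes are changes of bond order: C2-C8 rises to a double bond, C4-C7 rises to a double bond, and C8-C4 drops to a single bond. O6-S3 rises to a double bond, and the sulfur leaves with both of its oxygens. The four carbons C2, C8, C4 and C7 stay in one chain, with the tert-butyl group still on C8, one of the two inner carbons of the diene. No hydrogen moves: C2 and C7 keep two each, and C4 keeps its one. At the saddle point the reacting atoms form a ring of six atoms, and the shape is endo.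

Energies are electronic, at B3LYP-D3(BJ)/def2-SVP in the gas phase, counted from the minimum at the reactant end of the path; how far a bond has come means the share made of its change in Wiberg bond order between the path's two ends. 19.9 kcal/mol is the barrier, +8.4 kcal/mol the reaction energy. At the saddle point C2-S3 measures 2.22 Å (bond order 0.44) and C7-O6 measures 1.99 Å (bond order 0.38). 56%: so far, on the mean, the two breaking bonds have come at the saddle point; over 63 steps of the class, computed alike, the median is 56%, and the middle eight tenths run from 52% to 57%: this step lies at that median. Of these steps the half with a reaction energy of +7.4 kcal/mol or under has its saddle points at a median of 54%, the other half at 56%: in this class the bonds have come less far at the saddle points of the less uphill steps; this step is of the more uphill half. Three classes, computed alike and ordered by their median reaction energies, each with that median and, behind it, the median of how far the bonds have come at its saddle points: 208 steps of the kind a retro-Diels-Alder loss of dinitrogen from the bicyclic adduct of an azine and an alkene: -35.3 kcal/mol, 39%; 68 steps of the kind a [2+2] cycloaddition of two ketenes to a cyclobutane-1,3-dione: -27.8 kcal/mol, 39%; this step's own class, 63 steps: +7.4 kcal/mol, 56%. On a next step of this step's class allow for 4 points to either side of the class's median: eight of ten or more of its steps lie within that; less far the less uphill that next step is.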